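Start with what is drawn. The reactant `C[C@:9]1([CH:2]=O)[NH:8][CH2:3]1` is a three-membered ring made of C9, N8 and C3. C9 is the ring carbon that carries everything: a methyl group, the aldehyde carbon C2 and both ring neighbours. N8 bears one hydrogen, and C3 is a plain methylene. The aldehyde hydrogen H2 sits on C2, one atom away from C9.

The products are `C[CH:9]=[C:2]=O` and `[NH:8]=[CH2:3]`. To get there, the ring has to come apart at C9. C9-C3 breaks and C9-N8 breaks, which sets N8 and C3 free as one fragment. In that fragment C3-N8 rises to a double bond. On the other fragment H2 changes places: C2-H2 breaks and C9-H2 forms. C9-C2 rises to a double bond, and C2 keeps its oxygen.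

That is a long list of changes for one step. How high is the saddle point for it? And how does the answer depend on the level at which the energy is taken?

Before any energy, the convention: the level is B3LYP-D3(BJ)/def2-SVP in the gas phase and the energies are given in electronic energy, unless something else is named; a barrier is counted from the minimum at the reactant end of the path. The saddle point and the minima on both sides were optimised at that level, and the other levels are single points on those structures.

For the climb out of the reactant minimum, keeping the structures of the saddle point and of the minima on both sides as B3LYP-D3(BJ)/def2-SVP gave them, the barrier in electronic energy above the minimum at the reactant end of the path in the gas phase is 73.1 kcal/mol at B3LYP-D3(BJ)/def2-SVP, 73.3 kcal/mol at B3LYP/def2-SVP, 80.2 kcal/mol at M06-2X/def2-TZVP and 76.3 kcal/mol at ωB97M-V/def2-TZVP.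

What lies at the other end of the path? With the geometry's own level the products come out with a reaction energy of 12.2 kcal/mol in electronic energy between the minima at the two ends of the path at B3LYP-D3(BJ)/def2-SVP in the gas phase. Dropping the dispersion term leaves a reaction energy of 10.0 kcal/mol in electronic energy between the minima at the two ends of the path at B3LYP/def2-SVP//B3LYP-D3(BJ)/def2-SVP in the gas phase. Next comes a reaction energy of 16.2 kcal/mol in electronic energy between the minima at the two ends of the path at M06-2X/def2-TZVP//B3LYP-D3(BJ)/def2-SVP in the gas phase. The remaining level yields a reaction energy of 14.1 kcal/mol in electronic energy between the minima at the two ends of the path at ωB97M-V/def2-TZVP//B3LYP-D3(BJ)/def2-SVP in the gas phase.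

Now the shifts of the barrier, in the same order. As for dispersion, at B3LYP-D3(BJ)/def2-SVP, in electronic energy, the D3(BJ) dispersion term moves the barrier, counted from the minimum at the reactant end of the path, by 0.2 kcal/mol, which counts as about the same. Then, set against B3LYP-D3(BJ)/def2-SVP, M06-2X/def2-TZVP//B3LYP-D3(BJ)/def2-SVP raises the barrier, counted from the minimum at the reactant end of the path, by 7.2 kcal/mol, both in electronic energy in the gas phase. Finally, set against B3LYP-D3(BJ)/def2-SVP, ωB97M-V/def2-TZVP//B3LYP-D3(BJ)/def2-SVP raises the barrier, counted from the minimum at the reactant end of the path, by 3.3 kcal/mol, both in electronic energy in the gas phase.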